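`Cl[C:4]#[N+:7][O-:2].CO[C:6]1=[CH:8]CCCC1`

Two bonds have to be made in the present case, C4-C8 and O2-C6, and the reaction as drawn is `Cl[C:4]#[N+:7][O-:2].CO[C:6]1=[CH:8]CCCC1>>CO[C@:6]12CCCC[C@H:8]1[C:4](Cl)=[N:7][O:2]2`. The step drawn here, read from left to right, is a 1,3-dipolar cycloaddition of a nitrile oxide to an alkene. On the left stands `[O-:2][N+:7]#[C:4]Cl`: C4 carries the chlorine and is joined to N7 by a triple bond, N7 bears the positive formal charge and O2 the negative one. Beside it stands `CO[C:6]1=[CH:8]CCCC1`, a six-membered ring with its double bond between C6 and C8; C6 carries the methoxy group and C8 carries one hydrogen.

No bond is drawn as broken outright. C8-C6 drops to a single bond, and C4-N7 is drawn triple on the left of the arrow and double on the right. O2 is joined to N7 on both sides of the arrow. The drawn product `CO[C@:6]12CCCC[C@H:8]1[C:4](Cl)=[N:7][O:2]2` has a five-membered ring fused to the six-membered one. Read from the drawing, that new ring runs from C6 to C8, on to C4 and N7, then to O2 and back to C6. C4 now has three neighbours: the chlorine, N7 and C8. C6 is bound to two oxygens, the one of the methoxy group and O2. The formal charges on N7 and O2 are gone from the drawing.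

What the drawing leaves open can be put as questions and taken along the path. Throughout, the level is B3LYP-D3(BJ)/def2-SVP in the gas phase and the energies are given in electronic energy, unless something else is named; a barrier is counted from the complex of the two partners. Likewise, by bond order is meant the Wiberg bond order in the IAO basis, by charge the IAO charge.

Where does the transition state lie? The transition state lies at 17% of the stretch of the path in which the bonds change. Judged by how far the bond changes have come, the transition state is early. Take the pairs C4 and C8, O2 and C6: 17% into the stretch of the path in which the bonds change, the electronic energy at B3LYP-D3(BJ)/def2-SVP in the gas phase stands at 8.1 kcal/mol above the complex of the two partners; C4-C8 is 2.28 Å long (bond order 0.24), O2-C6 is 2.75 Å long (0.10).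

How high is the barrier? The calculation gives a barrier of 8.1 kcal/mol in electronic energy above the complex of the two partners at B3LYP-D3(BJ)/def2-SVP in the gas phase. Beside it stands a barrier of 12.0 kcal/mol in electronic energy above the complex of the two partners at ωB97M-V/def2-TZVP//B3LYP-D3(BJ)/def2-SVP in the gas phase.

Do C4-C8 and O2-C6 change together or one after the other? Along the path O2-C6 lags behind C4-C8. C4-C8 reaches half of its change at 32% of the stretch of the path in which the bonds change, and O2-C6 reaches half of its change at 65% of that stretch. The path has a single stage.

Turning then to C4-C8 and O2-C6, 75% into the stretch of the path in which the bonds change, the electronic energy at B3LYP-D3(BJ)/def2-SVP in the gas phase stands at 27.0 kcal/mol below the complex of the two partners; C4-C8 is 1.56 Å long (bond order 0.94), O2-C6 is 2.02 Å long (0.53). At 75% of that stretch the path is not yet at its end: the energy there lies 25.3 kcal/mol above the minimum at the product end of the path. The calculation finds a -52.3 kcal/mol reaction energy in electronic energy between the minima at the two ends of the path at B3LYP-D3(BJ)/def2-SVP in the gas phase. With the geometries unchanged, a better level, ωB97M-V/def2-TZVP, gives this step a reaction energy of -63.1 kcal/mol.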